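I start with what is drawn. `c1ccc([C@H:3]2[CH:8]=[CH:4][CH2:1][N:6]=[N:2]2)nc1` has one reacting ring, and I walk around it: C3, C8, C4, C1, N6, N2, then back to C3. That makes six ring atoms. C3 carries a pyridine ring and one hydrogen. C3 is bonded to N2 on one side and to C8 on the other. C1 is a methylene group, bonded to N6 and C4. N2 and N6 share a double bond, and so do C8 and C4.

Now the changes. C3-N2 breaks. C1-N6 breaks. The two nitrogens leave as `N#N`. C3-C8 rises to a double bond. C4-C1 rises to a double bond. C8-C4 drops to a single bond. That leaves the diene `C=C/C=C/c1ccccn1`.

How high is the saddle point on the way there? Does that height move when I change the kind of energy? When I change the level? When I change the medium? I take these in turn.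

I need a convention before any number. Unless something else is named, an energy here is an electronic energy at ωB97M-V/def2-TZVP on geometries from B3LYP-D3(BJ)/def2-SVP in the gas phase, and a barrier is counted from the reactant at its lowest located minimum. My starting point is a barrier of 10.5 kcal/mol in electronic energy above the reactant at its lowest located minimum at ωB97M-V/def2-TZVP//B3LYP-D3(BJ)/def2-SVP in the gas phase.

Now I go through the kinds of energy, one at a time. The next stop is a barrier of 9.1 kcal/mol in electronic energy with zero-point energy above the reactant at its lowest located minimum at ωB97M-V/def2-TZVP//B3LYP-D3(BJ)/def2-SVP in the gas phase.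

The enthalpy of activation is the heat taken up at constant pressure in going from the reactant to the saddle point. The calculation places a barrier of 9.2 kcal/mol in enthalpy above the reactant at its lowest located minimum at ωB97M-V/def2-TZVP//B3LYP-D3(BJ)/def2-SVP in the gas phase on this step.

Next comes a barrier of 9.1 kcal/mol in free energy (harmonic, 1 atm) above the reactant at its lowest located minimum at ωB97M-V/def2-TZVP//B3LYP-D3(BJ)/def2-SVP in the gas phase. I switch the treatment of the low modes and note a barrier of 9.0 kcal/mol in free energy (low modes after Grimme, 1 atm) above the reactant at its lowest located minimum at ωB97M-V/def2-TZVP//B3LYP-D3(BJ)/def2-SVP in the gas phase.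

Now I switch the standard state. The harmonic treatment gives a barrier of 9.1 kcal/mol in free energy (harmonic, 1 M) above the reactant at its lowest located minimum at ωB97M-V/def2-TZVP//B3LYP-D3(BJ)/def2-SVP in the gas phase. The low-mode treatment gives a barrier of 9.0 kcal/mol in free energy (low modes after Grimme, 1 M) above the reactant at its lowest located minimum at ωB97M-V/def2-TZVP//B3LYP-D3(BJ)/def2-SVP in the gas phase.

That finishes the kinds of energy. Next I keep the geometries and swap the level. The barrier in electronic energy above the reactant at its lowest located minimum in the gas phase, always with the saddle point and the minima on both sides as optimised at B3LYP-D3(BJ)/def2-SVP, comes to 6.4 kcal/mol at B3LYP-D3(BJ)/def2-SVP, 4.5 kcal/mol at B3LYP-D3(BJ)/def2-TZVP, 9.7 kcal/mol at M06-2X/6-31G(d), 9.1 kcal/mol at M06-2X/def2-TZVP and 10.5 kcal/mol at ωB97M-V/def2-TZVP.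

I compare each one with the level that produced the geometries. Going from B3LYP-D3(BJ)/def2-SVP to B3LYP-D3(BJ)/def2-TZVP//B3LYP-D3(BJ)/def2-SVP, in electronic energy in the gas phase, lowers the barrier, counted from the reactant at its lowest located minimum, by 1.9 kcal/mol. Then I take the next one. Going from B3LYP-D3(BJ)/def2-SVP to M06-2X/6-31G(d)//B3LYP-D3(BJ)/def2-SVP, in electronic energy in the gas phase, raises the barrier, counted from the reactant at its lowest located minimum, by 3.4 kcal/mol. One comparison remains. Going from B3LYP-D3(BJ)/def2-SVP to M06-2X/def2-TZVP//B3LYP-D3(BJ)/def2-SVP, in electronic energy in the gas phase, raises the barrier, counted from the reactant at its lowest located minimum, by 2.8 kcal/mol.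

The medium comes last. Going from the gas phase to a conductor-like polarizable continuum model of toluene at B3LYP-D3(BJ)/def2-SVP, in electronic energy, moves the barrier, counted from the reactant at its lowest located minimum, by 0.2 kcal/mol, which counts as about the same. I note the next model. Going from the gas phase to the SMD (solvation model based on density) continuum model of toluene at B3LYP-D3(BJ)/def2-SVP, in electronic energy, moves the barrier, counted from the reactant at its lowest located minimum, by 0.8 kcal/mol, which counts as about the same. Now I turn to the other solvent. Going from the gas phase to a conductor-like polarizable continuum model of acetonitrile at B3LYP-D3(BJ)/def2-SVP, in electronic energy, moves the barrier, counted from the reactant at its lowest located minimum, by 0.3 kcal/mol, which counts as about the same. One model is left. Going from the gas phase to the SMD (solvation model based on density) continuum model of acetonitrile at B3LYP-D3(BJ)/def2-SVP, in electronic energy, moves the barrier, counted from the reactant at its lowest located minimum, by 0.8 kcal/mol, which counts as about the same.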